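The forecaster's first thought fell on these structures: `C(Nc1cc(c(cc1)Cl)C(F)(F)F)(=S)Nc1snc(n1)SC[CH:8]=[CH2:9].c1c(F)ccc([C:1]#[N+:7][O-:3])c1>>c1cc(cc(C(F)(F)F)c1Cl)NC(Nc1snc(SC[C@@H:8]2[CH2:9][C:1](=[N:7][O:3]2)c2ccc(F)cc2)n1)=S`. It thought that the new bonds would grow in a single concerted step with no intermediate. As drawn, the step is a cycloaddition of a nitrile oxide to a terminal alkene. The forecaster was shown the structures, the changing bonds, the method and the questions, and no number.

On the left, C8 and C9 are the carbons of the terminal double bond of the substrate, with C9 as the methylene end. The fluorophenyl nitrile oxide carries the chain C1, N7 and O3, and its aryl ring stands on C1. In the product, C9-C1 and C8-O3 are new bonds, C9-C8 turns into a single bond, and C1-N7 is drawn double. The product holds a new five-membered ring.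

The forecaster reasoned that the methylene group next to C8 would leave the sulfur and the thiadiazole only a weak effect on the reacting carbons. The alkene should then behave much like a simple monosubstituted olefin. The forecaster judged the nitrile oxide a high-energy dipole and expected a strongly exothermic step with an early transition state. The forecaster thought that weak polar contacts from the thiourea and thiadiazole portions of the substrate could bring the barrier down. The forecaster expected a moderately asynchronous geometry with C9-C1 as the shorter forming bond. The unhindered terminal carbon C9 should favour overlap with C1. Oxygen would hold its electrons tightly, and the forecaster pictured the forming C8-O3 as long and mainly electrostatic.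

Now the calculation. OrbMol v2 (a neural network potential) yielded both geometries and energies. The potential imitates ωB97M-V/def2-TZVPD. Energies and geometries both include a correction from a small network trained on related steps at the potential's target DFT level. Throughout, gas-phase electronic energy is meant, counted from the separate molecules. The computation shows a -54.7 kcal/mol reaction energy between the separate, relaxed molecules of the two sides for the whole step. For the height of the step it yields a barrier that comes to 9.8 kcal/mol. The blind guess of 10.0 kcal/mol for the barrier lay 0.2 kcal/mol too high. The barrier rests on a single starting conformer.

Next come the bonds themselves, and bond orders (Wiberg) and charges stem from GFN2-xTB. The optimised structure has a C9-C1 bond order of 0.25 in the transition state and a C8-O3 bond order of 0.18. It also shows a C9-C8 bond order of 1.71, a C1-N7 bond order of 2.07 and an N7-O3 bond order of 1.39. As for the partners, the substrate has given up electron density at the saddle point, and the fluorophenyl nitrile oxide has taken up electron density at the saddle point.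

The new bonds of the product appear as C9-C1 measuring 1.51 Å at the product end and C8-O3 measuring 1.44 Å in the path's last minimum. The saddle point itself has C9-C1 measuring 2.20 Å in the transition state. The guess of 2.22 Å for C9-C1 turned out 0.02 Å too long. Its carbon-oxygen counterpart shows a C8-O3 length of 2.27 Å in the transition state. The forecast of 2.42 Å for C8-O3 was 0.15 Å too long.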